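Look at `C/[C:1](N[NH:5][CH:2]=O)=[N:4]\O` and at `C[C:1]1([N:4](O)[CH:2]=O)N[NH:5]1` the way the forecaster did, with nothing but the drawings. To the forecaster, the first thought was that a formyl group would have to hop across a cramped frame. You can read the frame off the structures yourself. C2 is the formyl carbon and sits on N5. N4 is the nitrogen that carries the hydroxyl group, and it is doubly bonded to C1. C1 also carries a methyl group and the other nitrogen of the hydrazine unit. On the product side C2 sits on N4, and N5 is bonded to C1, so a three-membered ring of C1 and two nitrogens has closed. The reacting atoms C1, N4, C2 and N5 form a ring of four atoms at the transition state.

How high would the climb be? The forecaster reasoned that an acyl shift across four atoms should be forbidden in the orbital sense and should therefore cost dearly. It reasoned that the small ring in the product would make matters worse. The forecaster thought that the methyl group would do next to nothing and that the hydroxyl group should make N4 a somewhat poorer nucleophile. In the forecaster's view the carbonyl group would help the migrating carbon only a little, since that carbon was pictured as passing through a nearly tetrahedral state. From all this it expected a barrier of the kind that goes with forbidden four-centre shifts.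

And where on the path would the saddle point lie? The forecaster expected the reaction to cost energy overall, and it inferred that the saddle point should look like the product. The new bond from C2 to N4 should then be fairly advanced, and the old bond from N5 to C2 should already be stretched a good way.

Now to the computed path, geometry ahead of energy. What does the formyl carbon look like in mid-flight? Start with the bond it is making: the optimised saddle point has C2-N4 at 1.84 Å at the transition state, against C2-N4 at 1.38 Å at the product end of the path. The blind forecast of 1.85 Å for C2-N4 at the transition state came out 0.01 Å too long, which counts as a hit. Turn next to the bond that C2 is giving up. The starting minimum has N5-C2 at 1.37 Å at the reactant end of the path, and at the top of the path you find N5-C2 at 1.64 Å at the transition state. On this second distance, the forecast of 1.75 Å for N5-C2 came out 0.11 Å too long, which counts as a hit. The ring closure is the remaining change, and the same structure shows N5-C1 at 1.63 Å.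

Lengths tell you where the atoms are; how much bonding is there? A word on definitions: by bond order is meant the Wiberg bond order in the IAO basis, by charge the IAO charge, at B3LYP-D3(BJ)/def2-SVP. With that settled, N5-C1 has covered 63% of the way to its product bond order at the transition state. For the two bonds at the formyl carbon, N5-C2 and C2-N4 are about equally far along at the transition state, and C2-N4 has covered 42% of the way to its product bond order at the transition state. You can also ask for one figure over the whole set: on average the three forming and breaking bonds stand at 49% of their change in bond order. The calculation attaches a synchronicity of 0.86 at the transition state to this. What of the place of the saddle point on the path? The blind forecast that the transition state would be late does not hold: the transition state is central.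

That leaves the energy, and you need the convention: energies are given in electronic energy at ωB97M-V/def2-TZVP//B3LYP-D3(BJ)/def2-SVP in the gas phase, unless something else is named, and a barrier is counted from the minimum at the reactant end of the path. The two ends of the path are separated by a 23.7 kcal/mol reaction energy in electronic energy between the minima at the two ends of the path at ωB97M-V/def2-TZVP//B3LYP-D3(BJ)/def2-SVP in the gas phase. How high is the top? The computed climb comes out as a barrier of 66.4 kcal/mol in electronic energy above the minimum at the reactant end of the path at ωB97M-V/def2-TZVP//B3LYP-D3(BJ)/def2-SVP in the gas phase. Set against that figure, the blind forecast of 60.0 kcal/mol for the barrier in electronic energy above the minimum at the reactant end of the path at ωB97M-V/def2-TZVP//B3LYP-D3(BJ)/def2-SVP in the gas phase came out 6.4 kcal/mol too low.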